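The step as drawn is `CC[N:1]=[N+:7]=[N-:8].COC(=O)CC[C:4]#[CH:9]>>CC[n:1]1[n:7][n:8][cH:9][c:4]1CCC(=O)OC`. On the left stand two molecules. In the azide, N1 carries the ethyl group, N7 is the central nitrogen with a formal positive charge, and N8 is the terminal nitrogen with a formal negative charge. In the alkyne, C4 and C9 are joined by a triple bond: C9 carries a hydrogen atom, and C4 carries a chain of two methylene groups that ends in the methyl ester group. As drawn, from left to right, this step is a 1,3-dipolar cycloaddition of an azide to an alkyne. Two bonds form, N1-C4 and N8-C9. The drawing thus pairs the nitrogen bearing the ethyl group with the carbon bearing the chain, and the terminal nitrogen with the carbon that keeps its hydrogen. A five-membered ring closes in the product, and the ethyl group and the ester-bearing chain stand on neighbouring ring atoms.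

The saddle point and the minima on both sides were optimised at B3LYP-D3(BJ)/def2-SVP, and every other level here is a single point on those geometries. At the saddle point, the reacting atoms form a ring of five atoms. How high does the saddle point lie above the separated molecules, how much energy does the step release, and how far do these numbers differ from level to level? Unless something else is named, an energy here is an electronic energy at B3LYP-D3(BJ)/def2-SVP in the gas phase and a barrier is counted from the separated molecules. For this step the calculation gives a 12.6 kcal/mol barrier at B3LYP-D3(BJ)/def2-SVP in the gas phase, in electronic energy, above the separated molecules. Beside that barrier stands a -77.2 kcal/mol reaction energy at B3LYP-D3(BJ)/def2-SVP in the gas phase, in electronic energy, between the separate, relaxed molecules of the two sides.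

The hybrid of the triple-zeta single point comes next, and it yields a 16.5 kcal/mol barrier at PBE0-D3(BJ)/def2-TZVP//B3LYP-D3(BJ)/def2-SVP in the gas phase, in electronic energy, above the separated molecules. For the two ends of the step, the same single points provide a -79.1 kcal/mol reaction energy at PBE0-D3(BJ)/def2-TZVP//B3LYP-D3(BJ)/def2-SVP in the gas phase, in electronic energy, between the separate, relaxed molecules of the two sides. Set against the level of the optimisation, in electronic energy in the gas phase, the change from B3LYP-D3(BJ)/def2-SVP to PBE0-D3(BJ)/def2-TZVP//B3LYP-D3(BJ)/def2-SVP raises the barrier, counted from the separated molecules, by 3.9 kcal/mol.

One further set of single points remains, and from it the calculation obtains a 16.6 kcal/mol barrier at ωB97X-D/def2-SVP//B3LYP-D3(BJ)/def2-SVP in the gas phase, in electronic energy, above the separated molecules. The ends of the step are then separated by a -84.3 kcal/mol reaction energy at ωB97X-D/def2-SVP//B3LYP-D3(BJ)/def2-SVP in the gas phase, in electronic energy, between the separate, relaxed molecules of the two sides. Once again against the level of the optimisation, in electronic energy in the gas phase, the change from B3LYP-D3(BJ)/def2-SVP to ωB97X-D/def2-SVP//B3LYP-D3(BJ)/def2-SVP raises the barrier, counted from the separated molecules, by 4.0 kcal/mol.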